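Start with what is drawn. In `CC[C:9]#[N+:5][CH2-:4]` the atoms C4, N5 and C9 make a chain: C4 is a methylene end with the formal negative charge, N5 in the middle has the formal positive charge, and C9 carries the ethyl group. In `C/[CH:1]=[CH:8]\OC(F)(F)F` the alkene has one group on each carbon: C1 carries a methyl group, C8 carries the trifluoromethoxy group, and each also has one hydrogen. C4 carries hydrogens and no other group, while C9 has its ethyl group, so the two ends of the chain differ. The two ends of the alkene differ as well.

Two bonds form, each from an end of the chain to an alkene carbon, and there are two ways of pairing them up. One way is `CC[C:9]#[N+:5][CH2-:4].C/[CH:1]=[CH:8]\OC(F)(F)F>>CC[C:9]1=[N:5][CH2:4][C@H:8](OC(F)(F)F)[C@@H:1]1C`. Here C9-C1 forms and C4-C8 forms, and C8 ends up bonded to the unsubstituted carbon C4: this is the trifluoromethoxy-bearing carbon at unsubstituted carbon path. The other way is `CC[C:9]#[N+:5][CH2-:4].C/[CH:1]=[CH:8]\OC(F)(F)F>>CC[C:9]1=[N:5][CH2:4][C@H:1](C)[C@@H:8]1OC(F)(F)F`. Here C9-C8 forms and C4-C1 forms, and C8 ends up bonded to the substituted carbon C9: this is the trifluoromethoxy-bearing carbon at substituted carbon path. Each product as drawn is a five-membered ring with one nitrogen in it, a carbon-nitrogen double bond and the ethyl group still attached. The methyl and trifluoromethoxy groups sit on neighbouring ring carbons in both. The two rings differ in which of those two carbons is attached to the ethyl-bearing carbon. The old alkene bond between C1 and C8 drops to a single bond on both paths.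

Open questions, then. How long are the forming bonds at each transition state? What barrier does each path have, and can the two be told apart? What does each ring give back at the end?

Take the path with C8 going to C4 up to its saddle point. The optimised structure has C9-C1 at 2.39 Å and C4-C8 at 2.49 Å at the transition state of the trifluoromethoxy-bearing carbon at unsubstituted carbon path. Now the rival pairing, where the calculation locates C9-C8 at 2.35 Å and C4-C1 at 2.56 Å at the transition state of the trifluoromethoxy-bearing carbon at substituted carbon path.

Next the heights. Here the level is ωB97M-V/def2-TZVP//B3LYP-D3(BJ)/def2-SVP in the gas phase, energies are told in electronic energy and a barrier is measured from the separated molecules, save where something else is named. Both paths set out from the same two molecules, and the question is how high each barrier stands. The barrier in electronic energy above the separated molecules at ωB97M-V/def2-TZVP//B3LYP-D3(BJ)/def2-SVP in the gas phase on the trifluoromethoxy-bearing carbon at unsubstituted carbon path, 7.4 kcal/mol, and that on the trifluoromethoxy-bearing carbon at substituted carbon path, 7.6 kcal/mol, are about the same. As for the gap between them, the barrier in electronic energy above the separated molecules at ωB97M-V/def2-TZVP//B3LYP-D3(BJ)/def2-SVP in the gas phase of the trifluoromethoxy-bearing carbon at substituted carbon path and that of the trifluoromethoxy-bearing carbon at unsubstituted carbon path lie 0.2 kcal/mol apart, which counts as about the same. The trifluoromethoxy-bearing carbon at unsubstituted carbon path and the trifluoromethoxy-bearing carbon at substituted carbon path lie too close to name a winner.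

Back to the geometries, one question at a time. Within each path, which of the two distances is the longer one? C4-C8 at the transition state of the trifluoromethoxy-bearing carbon at unsubstituted carbon path, 2.49 Å, is longer than C9-C1, 2.39 Å. For the rival, C4-C1 at the transition state of the trifluoromethoxy-bearing carbon at substituted carbon path, 2.56 Å, is longer than C9-C8, 2.35 Å.

Bond orders come in next, and bond orders are Wiberg bond orders in the IAO basis, at B3LYP-D3(BJ)/def2-SVP. How far have the new bonds come on each path? The two paths are about the same in the mean share of their change in bond order that the two forming bonds have made and the synchronicity, all at the transition state. Path by path, at the transition state of the trifluoromethoxy-bearing carbon at unsubstituted carbon path, C9-C1 and C4-C8 are about equally far along, and at the transition state of the trifluoromethoxy-bearing carbon at substituted carbon path, C9-C8 and C4-C1 are about equally far along. And where does the saddle point stand between the two ends of the path? The transition state is early in both paths.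

Now the two rings at the far end of the paths. The reaction energy in electronic energy between the separate, relaxed molecules of the two sides at ωB97M-V/def2-TZVP//B3LYP-D3(BJ)/def2-SVP in the gas phase on the trifluoromethoxy-bearing carbon at unsubstituted carbon path, -78.9 kcal/mol, is lower than that on the trifluoromethoxy-bearing carbon at substituted carbon path, -77.8 kcal/mol.

Last comes a second pair of barriers, and the barrier in electronic energy above the separated molecules at B3LYP-D3(BJ)/def2-SVP in the gas phase on the trifluoromethoxy-bearing carbon at unsubstituted carbon path, 4.6 kcal/mol, and that on the trifluoromethoxy-bearing carbon at substituted carbon path, 4.7 kcal/mol, are about the same.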